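Note to self, what both paths share: the same two molecules, `C[N-:9][N+:2]#[C:7]C(F)(F)F` and `CC(C)[C:8](C)=[CH2:1]`. In the first drawing, N9 carries a formal negative charge and N2 a formal positive one, and C7, triply bonded to N2, holds the trifluoromethyl group. In the second, C1 is the methylene end of the double bond, and C8 is the end with a methyl and an isopropyl group. Either way, N9 and C7 each take one carbon of that double bond. The drawn product is a ring of five atoms. C1-C8 drops to a single bond on both paths, and C7-N2, drawn triple in the reactant, is drawn double in the product. At the transition state of each path the reacting atoms form a ring of five atoms.

The fork is just which end goes where. Substituted carbon at nitrogen: `C[N-:9][N+:2]#[C:7]C(F)(F)F.CC(C)[C:8](C)=[CH2:1]>>CC(C)[C@@:8]1(C)[N:9](C)[N:2]=[C:7](C(F)(F)F)[CH2:1]1`. Here C7-C1 and N9-C8 form, giving `CC(C)[C@:8]1(C)[CH2:1][C:7](C(F)(F)F)=[N:2][N:9]1C`, with C8 bonded to the methylated nitrogen and the methylene C1 between C8 and C7. Substituted carbon at carbon: `C[N-:9][N+:2]#[C:7]C(F)(F)F.CC(C)[C:8](C)=[CH2:1]>>CC(C)[C@@:8]1(C)[C:7](C(F)(F)F)=[N:2][N:9](C)[CH2:1]1`. Here C7-C8 and N9-C1 form, giving `CC(C)[C@:8]1(C)[CH2:1][N:9](C)[N:2]=[C:7]1C(F)(F)F`, with C8 bonded to the carbon that holds the trifluoromethyl group and C1 bonded to N9.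

Open questions: how high is the barrier on each path? How evenly do the two new bonds grow? What is the charge on N9 at each transition state?

Conventions for later reference: the charges are IAO charges and the bond orders are of Wiberg's kind, in the IAO basis, at B3LYP-D3(BJ)/def2-SVP. Position along the path comes next: the transition state is early in both paths. The two paths are about the same in the mean share of their change in bond order that the two forming bonds have made and the charge on C7, all at the transition state.

Now the two carbons of the old double bond, path by path. The calculation has C1 with a charge of -0.32 e at the transition state of the substituted carbon at nitrogen path and C8 with a charge of 0.06 e. The other path shows C1 with a charge of -0.30 e at the transition state of the substituted carbon at carbon path and C8 with a charge of 0.03 e.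

Next, the heights. Unless something else is named, an energy here is an electronic energy at ωB97M-V/def2-TZVP on geometries from B3LYP-D3(BJ)/def2-SVP in the gas phase and a barrier is counted from the separated molecules. Putting the two barriers side by side, going from the substituted carbon at carbon path to the substituted carbon at nitrogen path lowers the barrier in electronic energy above the separated molecules at ωB97M-V/def2-TZVP//B3LYP-D3(BJ)/def2-SVP in the gas phase by 2.5 kcal/mol, from 8.0 kcal/mol to 5.5 kcal/mol. For the verdict, the substituted carbon at nitrogen path is favoured over the substituted carbon at carbon path, of the paths computed.

Two further comparisons belong in these notes. The geometry method gives its own barriers: the barrier in electronic energy above the separated molecules at B3LYP-D3(BJ)/def2-SVP in the gas phase on the substituted carbon at nitrogen path, 0.0 kcal/mol, is lower than that on the substituted carbon at carbon path, 2.1 kcal/mol. The end points get the same treatment: the reaction energy in electronic energy between the separate, relaxed molecules of the two sides at ωB97M-V/def2-TZVP//B3LYP-D3(BJ)/def2-SVP in the gas phase on the substituted carbon at nitrogen path, -75.1 kcal/mol, is lower than that on the substituted carbon at carbon path, -73.0 kcal/mol.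

Back to the transition states, one question at a time. How evenly do the two new bonds grow on each path? The synchronicity at the transition state of the substituted carbon at nitrogen path, 0.73, is smaller than that at the transition state of the substituted carbon at carbon path, 0.96. Bond by bond, at the transition state of the substituted carbon at carbon path, C7-C8 and N9-C1 are about equally far along.

And N9, the atom with the formal negative charge in `C[N-:9][N+:2]#[C:7]C(F)(F)F`? The charge on N9 at the transition state of the substituted carbon at carbon path, -0.16 e, is more positive than that at the transition state of the substituted carbon at nitrogen path, -0.20 e.

Does the charge on N9 at the transition state go along with the barrier here?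

In this pair the lower barrier in electronic energy above the separated molecules at ωB97M-V/def2-TZVP//B3LYP-D3(BJ)/def2-SVP in the gas phase goes with the more negative charge on N9 at the transition state.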